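Which number is the barrier of this step, given that one saddle point can be quoted in several ways? In the reaction `C[O:9][C:1]Cl.O=[N+]([O-])c1cccc([SiH3:8])c1>>C[O:9][C@H:1](Cl)[SiH2:8]c1cccc([N+](=O)[O-])c1`, C1 carries two groups, a chlorine atom and the methoxy oxygen O9, and Si8 carries three hydrogens, among them H8, and an aryl ring whose nitro group stands meta to silicon. Reading the two sides against each other, C1-Si8 forms, C1-H8 forms and Si8-H8 breaks, so C1 ends up with four substituents and Si8 keeps its aryl ring and two hydrogens. As drawn, from left to right, this step is an insertion of a singlet carbene into the Si-H bond of a hydrosilane.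

Three things are open. How high does the saddle point stand above the two separated molecules? How does that height move from one kind of energy to the next, and from one level of theory to the next? And where does the step end?

Unless the sentence names something else, read every energy as electronic energy at ωB97M-V/def2-TZVP on geometries from B3LYP-D3(BJ)/def2-SVP in the gas phase and every barrier as measured from the separated molecules. The first answer is a barrier of 22.0 kcal/mol at ωB97M-V/def2-TZVP//B3LYP-D3(BJ)/def2-SVP in the gas phase, in electronic energy, above the separated molecules. The next kind of energy brings in the zero-point term and gives a barrier of 22.4 kcal/mol at ωB97M-V/def2-TZVP//B3LYP-D3(BJ)/def2-SVP in the gas phase, in electronic energy with zero-point energy, above the separated molecules. For enthalpy the saddle point stands at a barrier of 22.4 kcal/mol at ωB97M-V/def2-TZVP//B3LYP-D3(BJ)/def2-SVP in the gas phase, in enthalpy, above the separated molecules. Free energy comes next, and here the harmonic treatment of the low modes is the starting point, with a barrier of 34.6 kcal/mol at ωB97M-V/def2-TZVP//B3LYP-D3(BJ)/def2-SVP in the gas phase, in free energy (harmonic, 1 atm), above the separated molecules. Another treatment of those low modes yields a barrier of 35.6 kcal/mol at ωB97M-V/def2-TZVP//B3LYP-D3(BJ)/def2-SVP in the gas phase, in free energy (low modes after Grimme, 1 atm), above the separated molecules.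

The standard state of a free energy fixes the pressure or concentration of every dissolved species to which its value refers, so that the number belongs to that stated reference. With the standard state given as a concentration, the harmonic treatment comes to a barrier of 32.7 kcal/mol at ωB97M-V/def2-TZVP//B3LYP-D3(BJ)/def2-SVP in the gas phase, in free energy (harmonic, 1 M), above the separated molecules. The low-mode treatment on that same standard state comes to a barrier of 33.7 kcal/mol at ωB97M-V/def2-TZVP//B3LYP-D3(BJ)/def2-SVP in the gas phase, in free energy (low modes after Grimme, 1 M), above the separated molecules.

The structures stay as they are for the next question, and the level of theory alone changes. Level after level on the same structures (the saddle point and the minima on both sides, from B3LYP-D3(BJ)/def2-SVP), the barrier in electronic energy above the separated molecules in the gas phase reads 8.0 kcal/mol at B3LYP-D3(BJ)/def2-SVP, 18.2 kcal/mol at M06-2X/6-311+G(d,p), 20.1 kcal/mol at M06-2X/def2-TZVP, 20.2 kcal/mol at ωB97X-D/def2-TZVP and 22.0 kcal/mol at ωB97M-V/def2-TZVP. Against the geometry's own level, in electronic energy in the gas phase, the change from B3LYP-D3(BJ)/def2-SVP to M06-2X/6-311+G(d,p)//B3LYP-D3(BJ)/def2-SVP raises the barrier, counted from the separated molecules, by 10.2 kcal/mol. Likewise, in electronic energy in the gas phase, the change from B3LYP-D3(BJ)/def2-SVP to M06-2X/def2-TZVP//B3LYP-D3(BJ)/def2-SVP raises the barrier, counted from the separated molecules, by 12.1 kcal/mol. In the same way, in electronic energy in the gas phase, the change from B3LYP-D3(BJ)/def2-SVP to ωB97X-D/def2-TZVP//B3LYP-D3(BJ)/def2-SVP raises the barrier, counted from the separated molecules, by 12.2 kcal/mol.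

The remaining question concerns the product `C[O:9][C@H:1](Cl)[SiH2:8]c1cccc([N+](=O)[O-])c1`, in which C1 bears the chlorine, the methoxy oxygen, the former H8 and Si8. The step has a -52.0 kcal/mol reaction energy at B3LYP-D3(BJ)/def2-SVP in the gas phase, in electronic energy, between the minima at the two ends of the path. It also has a -52.2 kcal/mol reaction energy at ωB97M-V/def2-TZVP//B3LYP-D3(BJ)/def2-SVP in the gas phase, in electronic energy, between the minima at the two ends of the path.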